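The bonds to be made and broken stand in the reaction as drawn: `C[C:3]#[N+:4][CH2-:2].C[C:9]1=[CH:7]C1>>C[C:3]1=[N:4][CH2:2][C@:9]2(C)C[C@H:7]12`. As drawn, from left to right, this step is a 1,3-dipolar cycloaddition of a nitrile ylide to an alkene. The left side holds two molecules. The nitrile ylide has a methyl group on C3, a triple bond from C3 to N4, and a methylene end at C2, with the formal positive charge on N4 and the formal negative charge on C2. The alkene is a cyclopropene: C7 and C9 carry the double bond, C7 bears one hydrogen, C9 bears a methyl group, and a ring methylene joins the two. C3-C7 and C2-C9 form as new bonds, and C7-C9 drops to a single bond. The triple bond at N4 becomes a double bond to C3, and the formal charges are gone. The right side is one neutral molecule, in which a five-membered ring containing one nitrogen is fused to a three-membered ring. C7 and C9 are drawn as stereocentres in the product. Reaction energies are differences between the separate, relaxed molecules of the two sides; both levels are run on one set of geometries, from B3LYP-D3(BJ)/def2-SVP; all energies are electronic energies in the gas phase. From B3LYP/def2-SVP to B3LYP-D3(BJ)/def2-SVP this step's reaction energy goes from -88.7 kcal/mol to -95.6 kcal/mol: the reaction energy shifts by -6.9 kcal/mol. Within the class, over 262 counted steps, the same change of level shifts the reaction energy by -7.4 kcal/mol in the median, by -9.0 kcal/mol to -6.1 kcal/mol in eight of ten; this step, one of those counted, lies inside that span. As to a further step of the class, take 7.4 kcal/mol off the value at B3LYP/def2-SVP, and the result estimates its reaction energy at B3LYP-D3(BJ)/def2-SVP, give or take 1.6 kcal/mol, as far as that span reaches from the median; such a margin covers the move from one level to the other and says nothing of the error left at the second. For this step the rule yields -88.7 kcal/mol less 7.4 kcal/mol, that is -96.1 kcal/mol; the calculation at B3LYP-D3(BJ)/def2-SVP has -95.6 kcal/mol; the difference, 0.5 kcal/mol, is inside the margin. On the same geometries the more reliable ωB97M-V/def2-TZVP gives this step a reaction energy of -102.6 kcal/mol.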